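Note to self, groups at the reacting atoms in `C[N:3]=[N+:7]=[N-:6].COC(=O)[C:1](NC(C)=O)=[CH2:4]>>COC(=O)[C@@:1]1(NC(C)=O)[N:6]=[N:7][N:3](C)[CH2:4]1`. On the azide, N3 carries a methyl group, the one substituent on the chain N3, N7, N6. N7 in the middle has the formal plus charge, and terminal N6 has the formal minus charge and nothing else attached. On the other molecule, C4 is a bare methylene end with two hydrogens. Its neighbour C1 carries no hydrogen at all: it holds a methyl ester group through the carbonyl carbon and an acetamido group through nitrogen. Both substituents of the alkene sit on that one carbon. The ester and the acetamido group keep all their own bonds as drawn.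

As drawn, from left to right, this step is a 1,3-dipolar cycloaddition of an azide to an alkene.

Pairing the ends: the methyl-bearing nitrogen N3 meets the methylene carbon C4, and the terminal nitrogen N6 meets the substituted carbon C1. So N3-C4 forms and N6-C1 forms, two new bonds, each joining one end of the azide to one end of the alkene. C4-C1 drops to a single bond. N3-N7 drops to a single bond as well. N7-N6 is drawn as a double bond on both sides of the arrow. The product is drawn with no formal charge on any atom. New in it is a ring of five atoms, three nitrogens in a row and two carbons. C1 now bears the ester group, the acetamido group, N6 and C4, and is drawn with a defined configuration. C4 is a ring methylene between C1 and N3, and N3 keeps its methyl group.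

Barriers from the separated molecules, in electronic energy, in the gas phase, on geometries optimised at B3LYP-D3(BJ)/def2-SVP. This step's barrier is 17.0 kcal/mol at M06-2X/def2-TZVP and 15.0 kcal/mol at ωB97M-V/def2-TZVP: it moves by -2.0 kcal/mol. The class's own record, 443 steps computed alike: a median move of -2.4 kcal/mol, eight of ten from -2.7 kcal/mol to -1.9 kcal/mol: this step lies inside that span. A next step of this class computed alike: its barrier at M06-2X/def2-TZVP plus the class's median, give or take 0.5 kcal/mol, is what to expect at ωB97M-V/def2-TZVP: it held in eight of ten or more of these steps. Tried on this step: 14.6 kcal/mol expected, 15.0 kcal/mol found at ωB97M-V/def2-TZVP: off by 0.4 kcal/mol, inside the allowance.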